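Question: by which shape of the six-atom ring at the transition state, boat or chair, does `C[C:6](=[CH2:2])[O:1][CH2:9]/[CH:5]=[CH:4]/c1ccccc1` rearrange to `C[C:6]([CH2:2][C@@H:4](c1ccccc1)[CH:5]=[CH2:9])=[O:1]`, and how high is each barrier?

Begin with the groups on the reacting atoms. O1 is an ether oxygen that joins two pieces. On one side it is bonded to C6, which carries a methyl group and a double bond to the methylene end C2. On the other side it is bonded to the methylene carbon C9, and C9 is joined to C5, which has a double bond to C4. C4 carries the phenyl group, and the double bond is drawn trans. The whole change reads `C[C:6](=[CH2:2])[O:1][CH2:9]/[CH:5]=[CH:4]/c1ccccc1>>C[C:6]([CH2:2][C@@H:4](c1ccccc1)[CH:5]=[CH2:9])=[O:1]`. C2-C4 forms and O1-C9 breaks. C6-O1 rises to a double bond, and C9-C5 rises to a double bond. C2-C6 drops to a single bond, and C5-C4 drops to a single bond. In the product C4 is a stereocentre that holds the phenyl group, a vinyl group and the chain to the ketone.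

The fork lies in the shape alone. Both paths change the same six bonds and end at the same product; the reacting atoms O1, C6, C2, C4, C5 and C9 make a ring of six atoms that is a boat on one path and a chair on the other.

The forecaster reasoned that a chair would keep the vinyl and allyl parts staggered, while a boat would bring them into eclipsing contact. It thought that the phenyl group on C4 would find a freer, outward place in the chair and a poorer one in the boat. The methyl group on C6 was expected to add a further cost on the boat side. The forecaster expected that the chair path would have the lower barrier, and it judged that the gap should be clear and no marginal one.

For the energies, the level is ωB97M-V/def2-TZVP//B3LYP-D3(BJ)/def2-SVP in the gas phase and the energies are given in electronic energy, unless something else is named; a barrier is counted from the reactant at its lowest located minimum. On the order of the two barriers, the blind forecast that the chair path would have the lower barrier holds: the barrier in electronic energy above the reactant at its lowest located minimum at ωB97M-V/def2-TZVP//B3LYP-D3(BJ)/def2-SVP in the gas phase on the chair path, 32.3 kcal/mol, is lower than that on the boat path, 35.2 kcal/mol. The blind forecast of 5.5 kcal/mol for the gap by which the chair path would lie below the other, both barriers taken in electronic energy above the reactant at its lowest located minimum at ωB97M-V/def2-TZVP//B3LYP-D3(BJ)/def2-SVP in the gas phase, came out 2.6 kcal/mol too large.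

The verdict on the fork comes next: the chair path is favoured over the boat path, of the paths computed. As for the gap, the barrier in electronic energy above the reactant at its lowest located minimum at ωB97M-V/def2-TZVP//B3LYP-D3(BJ)/def2-SVP in the gas phase of the chair path lies 2.9 kcal/mol below that of the boat path. The barrier in electronic energy above the reactant at its lowest located minimum at B3LYP-D3(BJ)/def2-SVP in the gas phase on the chair path, 26.5 kcal/mol, is lower than that on the boat path, 28.4 kcal/mol. For the far side of the barrier, the reaction energy in electronic energy between the separate, relaxed molecules of the two sides at ωB97M-V/def2-TZVP//B3LYP-D3(BJ)/def2-SVP in the gas phase on the boat path, -17.5 kcal/mol, and that on the chair path, -17.5 kcal/mol, are about the same.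

What sets the two transition states apart? For the words that follow, by bond order is meant the Wiberg bond order in the IAO basis, at B3LYP-D3(BJ)/def2-SVP. As to position along the path, the transition state is central in both paths. Within the boat ring, at the boat transition state, C2-C4 is less advanced than O1-C9. Within the chair ring, at the chair transition state, O1-C9 is further along than C2-C4. On the shares of change, the two paths are about the same in the mean share of their change in bond order that the two forming and breaking bonds have made, the share of its change in bond order that C2-C4 has made and the share of its change in bond order that O1-C9 has made, all at the transition state. For the evenness with which the six bonds change, the synchronicity at the chair transition state, 0.69, is larger than that at the boat transition state, 0.62.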